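On one side stands the nitrone `COC(=O)C[N+:9](=[CH2:7])[O-:8]`. Its N9 carries a formal positive charge and a double bond to the methylene carbon C7. N9 also carries O8, which has a formal negative charge, and a methylene group that leads on to the ester group. C7 bears two hydrogens and no other substituent. On the other side stands the alkene `O=C(C(F)(F)F)[CH:5]=[CH2:6]`. Its C6 is a methylene end, and C5 carries one hydrogen and the trifluoroacetyl group.

Drawn as one line, the step is `COC(=O)C[N+:9](=[CH2:7])[O-:8].O=C(C(F)(F)F)[CH:5]=[CH2:6]>>COC(=O)C[N:9]1[CH2:7][CH2:6][C@@H:5](C(=O)C(F)(F)F)[O:8]1`.

As drawn, from left to right, this step is a 1,3-dipolar cycloaddition of a nitrone to an alkene.

The drawing shows C7 joined to C6 and O8 joined to C5, so two new bonds form. C7-N9 drops to a single bond, and C6-C5 drops to a single bond. The product as drawn holds a five-membered ring. In that ring N9 stays bonded to O8, the ester arm stays on N9, and the trifluoroacetyl group stays on C5.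

For all that comes, the level is B3LYP-D3(BJ)/def2-SVP in the gas phase and the energies are given in electronic energy, unless something else is named; a barrier is counted from the complex of the two partners. By bond order is meant the Wiberg bond order in the IAO basis, by charge the IAO charge.

The atoms to watch on the way are C7 with C6 and O8 with C5. 26% into the stretch of the path in which the bonds change, the electronic energy at B3LYP-D3(BJ)/def2-SVP in the gas phase stands at 6.1 kcal/mol above the complex of the two partners; C7-C6 is 2.17 Å long (bond order 0.34), O8-C5 is 2.44 Å long (0.13).

Where on the stretch does the transition state lie? The transition state comes at 34% of the stretch of the path in which the bonds change.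

How high does it stand? The transition state carries a 6.7 kcal/mol barrier in electronic energy above the complex of the two partners at B3LYP-D3(BJ)/def2-SVP in the gas phase. A second level gives a 10.6 kcal/mol barrier in electronic energy above the complex of the two partners at ωB97M-V/def2-TZVP//B3LYP-D3(BJ)/def2-SVP in the gas phase. This transition state is endo, with the trifluoroacetyl group as the reference group, and s-cis, and its reacting atoms form a ring of five atoms.

How far have the two forming bonds come at that point? The two forming bonds have made 32% of their change in bond order at the transition state, on average: by that measure (under 40% early, over 60% late) it is early; where it lies on the way, in per cent of the stretch, is another measure.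

Which of the two has come further there? At the transition state, O8-C5 is less advanced than C7-C6.

Do C7-C6 and O8-C5 change together or one after the other? Along the path O8-C5 lags behind C7-C6. In the calculation, C7-C6 is half changed at 35% of the stretch of the path in which the bonds change, and O8-C5 is half changed at 71% of that stretch. The path has a single stage.

Then C7, C6, O8 and C5 once more. 100% into the stretch of the path in which the bonds change, the electronic energy at B3LYP-D3(BJ)/def2-SVP in the gas phase stands at 12.1 kcal/mol below the complex of the two partners; C7-C6 is 1.55 Å long (bond order 0.97), O8-C5 is 1.50 Å long (0.86).

The point at 100% of that stretch is not the path's end: its energy stands 6.6 kcal/mol above the minimum at the product end of the path. The step as a whole carries a reaction energy of -18.7 kcal/mol in electronic energy between the minima at the two ends of the path at B3LYP-D3(BJ)/def2-SVP in the gas phase.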